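`COC(=O)[C:5](C#N)=[N+:7]=[N-:6].C[C:9]#[C:3]Br`

Start with the drawings. The diazo carbon C5 carries an ester group in both members. The one change sits on that same carbon, an atom that takes on a new bond. The cyano member `COC(=O)[C:5](C#N)=[N+:7]=[N-:6]` has a cyano group on C5, and the vinyl member `C=C[C:5](=[N+:7]=[N-:6])C(=O)OC` has a vinyl group there. The partner in both is the alkyne `C[C:9]#[C:3]Br`, with a methyl group on C9 and a bromine on C3. C5-C9 forms at one end and N6-C3 forms at the other. The product ring has five atoms, three carbons and two nitrogens.

The forecaster reasoned that two acceptors on C5 would make the cyano member a sluggish dipole. Its occupied frontier orbital should be pulled down in energy, and the interaction with the empty orbital of the alkyne should weaken. The forecaster expected the vinyl group to extend the conjugation and raise that occupied orbital, which would make C5 a better nucleophile toward C9. Delocalising the dipole should cost something in the ground state, and the forecaster judged that cost smaller than the gain from orbital matching. The forecaster expected the vinyl member to have the lower barrier and guessed a figure for the gap.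

What follows is electronic energy at ωB97M-V/def2-TZVP on geometries from B3LYP-D3(BJ)/def2-SVP in the gas phase wherever nothing else is named, with each barrier counted from the separated molecules. The blind forecast that the vinyl member would have the lower barrier holds: the barrier in electronic energy above the separated molecules at ωB97M-V/def2-TZVP//B3LYP-D3(BJ)/def2-SVP in the gas phase for the vinyl member, 20.8 kcal/mol, is lower than that for the cyano member, 22.5 kcal/mol. Member against member, the barrier in electronic energy above the separated molecules at ωB97M-V/def2-TZVP//B3LYP-D3(BJ)/def2-SVP in the gas phase of the cyano member lies 1.7 kcal/mol above that of the vinyl member. As for the size of that gap, the blind forecast of 3.0 kcal/mol for the gap by which the vinyl member would lie below the other, both barriers taken in electronic energy above the separated molecules at ωB97M-V/def2-TZVP//B3LYP-D3(BJ)/def2-SVP in the gas phase, came out 1.3 kcal/mol too large, which counts as a hit.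

Now the transition states. Bond orders are Wiberg bond orders in the IAO basis, at B3LYP-D3(BJ)/def2-SVP. The changed group sits on C5, and the bond to ask about there is C5-C9; the bond at the other end is N6-C3. The two members are about the same in the C5-C9 distance, the N6-C3 distance, the share of its change in bond order that C5-C9 has made and the share of its change in bond order that N6-C3 has made, all at the transition state. Each member's own pair of new bonds comes next. N6-C3 and C5-C9 are about equally far along at the transition state of the vinyl member, and at the transition state of the cyano member, N6-C3 and C5-C9 are about equally far along. The transition state is early in both members.

The step ends at the ring, and the reaction energy in electronic energy between the separate, relaxed molecules of the two sides at ωB97M-V/def2-TZVP//B3LYP-D3(BJ)/def2-SVP in the gas phase for the cyano member, -46.2 kcal/mol, is higher than that for the vinyl member, -47.3 kcal/mol. Last comes the geometry's own level, where the barrier in electronic energy above the separated molecules at B3LYP-D3(BJ)/def2-SVP in the gas phase for the vinyl member, 16.1 kcal/mol, and that for the cyano member, 16.6 kcal/mol, are about the same.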